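Let us put on the board what the forecaster could see, and what not. It had the two drawings, the list of bonds that change, the method and the medium. It had no number from any calculation.

The reactant is `C/[N:4]=[N:3]\[N:7](O)[CH3:5]`, the product `C[N:4](/[N:3]=[N:7]/O)[CH3:5]`. Reading the drawings side by side: the methyl carbon C5 sits on N7 in the reactant, the nitrogen that also bears the hydroxyl group, and on N4 in the product. C5-N7 breaks and C5-N4 forms. N4-N3 drops to a single bond, and N3-N7 rises to a double bond. The hydroxyl group stands on N7 on both sides, and the other methyl group stands on N4 on both sides. The reacting atoms C5, N7, N3 and N4 make a ring of four at the transition state.

Now the reasoning from the drawings alone. The forecaster reasoned that a saturated carbon shifting from one terminus of a three-atom chain to the other is electronically unfavourable. It reasoned that the methyl group has a single orbital to offer, and that this orbital would interact poorly with the antisymmetric combination of the two terminal nitrogen orbitals. The forecaster pictured a flattened methyl group bridging N7 and N4, and it expected both carbon-nitrogen contacts to be stretched beyond ordinary single bonds. The forecaster thought that lone-pair donation from the hydroxyl group might ease the departure of the methyl group a little, and that the lone pair on N4 would be ready to receive it. In the forecaster's view neither substituent could make the shift easy, so it expected a barrier of the kind that goes with forbidden alkyl shifts. The forecaster judged the two sides to be closely related isomers, with neither expected to be strongly preferred. It therefore expected a transition state near the middle, with the forming contact expected to be marginally the longer of the two.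

What does the geometry look like? At the saddle point we find 2.17 Å for C5-N7 and 2.22 Å for C5-N4 at the transition state. For the electronic side we need a convention: the charges are IAO charges and the bond orders are of Wiberg's kind, in the IAO basis, at B3LYP-D3(BJ)/def2-SVP on the data set's geometries. On the two carbon-nitrogen contacts the calculation gives C5-N7 with a bond order of 0.38 at the transition state and C5-N4 with a bond order of 0.43. Along the nitrogen chain it gives N4-N3 with a bond order of 1.47 and N3-N7 with a bond order of 1.49. On how far each contact has come: C5-N7 stands at 61% of its change in bond order, and C5-N4 stands at 43% of its change in bond order. Averaged, on average the two forming and breaking bonds stand at 52% of their change in bond order. The migrating carbon carries a charge of -0.33 e on C5.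

How high does this four-membered arrangement stand? A word on the energies before we write one down: unless something else is named, an energy here is an electronic energy at B3LYP-D3/TZVP in the gas phase, and a barrier is counted from the reactant as the data set optimised it on its own. The saddle point and the energies, at B3LYP-D3/TZVP, come from the RGD1 data set, which assigned the saddle point to this reaction with a trained classifier and reports no path followed from it at a DFT level; ours, on the data set's geometries, are the bond orders and charges, at B3LYP-D3(BJ)/def2-SVP. The data set lists this step in the opposite direction: the side told here as the reactant is the one that it lists as the product, and the barrier told here is counted from the data set's own energies of the saddle point and of that side. The calculation gives a barrier of 63.9 kcal/mol in electronic energy at B3LYP-D3/TZVP in the gas phase (above the reactant as the data set optimised it on its own). Between the two isomers it gives a reaction energy in electronic energy at B3LYP-D3/TZVP in the gas phase (between the molecules of the two sides, each as the data set optimised it on its own) that comes to -4.8 kcal/mol. At this level the calculation favours the product more than was forecast. For the way back it gives a reverse barrier in electronic energy at B3LYP-D3/TZVP in the gas phase (above the product as the data set optimised it on its own) that comes to 68.7 kcal/mol.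

Now we go down the board item by item. On the breaking bond: the blind forecast of 2.06 Å for C5-N7 at the transition state came out 0.11 Å too short, which counts as a hit. On the forming bond: the forecast of 2.12 Å for C5-N4 came out 0.10 Å too short, which counts as a hit. On the position of the saddle point: the blind forecast that the transition state would be central holds: the transition state is central. On the height: the blind forecast of 48.0 kcal/mol for the barrier in electronic energy at B3LYP-D3/TZVP in the gas phase (above the reactant as the data set optimised it on its own) came out 15.9 kcal/mol too low.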